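The question: which bonds change between the named atoms in the step `CC(N)(C[CH:8](C)C)[C:1](O)=[O:2]>>CC1(N)C[C:8](C)(C)[C:1]1(O)[OH:2]`, and how high is its barrier?

The reactant `C[CH:8](C)CC(C)(N)[C:1](=[O:2])O` is an amino acid. C1 is the carbon of the carboxylic acid group, doubly bonded to O2 and bearing a hydroxyl group. Its remaining neighbour is a carbon that carries an amino group, a methyl group and a methylene group. That methylene group links to C8, a carbon bearing two methyl groups and H8. O2 has C1 as its one neighbour. In this step a carbon-carbon bond forms, a hydrogen-oxygen bond forms, a carbon-hydrogen bond breaks and a carbon-oxygen double bond becomes a single bond; the steps of its class, steps that start from one molecule, taken from two public data sets and computed anew, all share this pattern of bonds between the same elements. The class takes in which changing bonds share an atom and leaves out all else in a structure; in size the members go up to 10 non-hydrogen atoms.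

C8 and C1 are separate in the reactant, with the methylene carbon and the amino-bearing carbon between them. The step involves this one molecule and a hydrogen that is already on it. C8-H8 breaks, and H8 is taken up by O2 in the new O2-H8 bond. C8-C1 forms between the two carbons, and C1-O2 drops to a single bond. At the saddle point C8, C1, O2 and H8 form a ring of four atoms, in that order round the ring. The product `C[C:8]1(C)CC(C)(N)[C:1]1(O)[OH:2]` holds a new ring of four carbons: C1, C8, the methylene carbon and the amino-bearing carbon. C1 now bears two hydroxyl groups, one of them made up of O2 and H8, and C8 bears two methyl groups and two ring carbons.

Measured from the minimum at the reactant end of the path, the two barriers share one level, B3LYP-D3(BJ)/def2-SVP, which also gave geometries and harmonic frequencies; the gas counts as ideal, 1 atm, 298.15 K; in this class one molecule passes through the saddle point. From electronic to Gibbs free energy a barrier adds three changes: zero-point energy, thermal enthalpy, and entropy times minus the temperature. For this step the calculation gives 88.5 kcal/mol in electronic energy and 85.3 kcal/mol in free energy: its correction is -3.2 kcal/mol. Among 96 steps of this class the correction runs from -3.3 kcal/mol to -1.1 kcal/mol in four cases of five, with -2.3 kcal/mol as its median; the step told here lies inside that range. An estimate for a further step of the class: its electronic barrier with 2.3 kcal/mol taken off, give or take 1.2 kcal/mol; at least four counted steps in five bear that out. On this step the rule predicts 86.2 kcal/mol, the calculation finds 85.3 kcal/mol, 0.9 kcal/mol away, inside the margin.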